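`C[c:1]1[c:9](N)[c:7](O)[nH][cH:6]1`

Four bonds are at stake in this step: C7-C6, C7-C9, C9-C1 and C1-C6. Take the reaction as drawn: `C[c:1]1[c:9](N)[c:7](O)[nH][cH:6]1>>C[C:1]1=[C:9](N)[C:7]2(O)N[CH:6]12`.

A class means here the same pattern of bonds that form, break or change their order, between the same elements; its members are steps of two public data sets, computed anew.

What is the starting molecule? It is a pyrrole: a five-membered ring that runs C1, C9, C7, a nitrogen carrying a hydrogen, C6, and back to C1. What sits on the reacting atoms? C1 carries a methyl group, C9 an amino group, C7 a hydroxyl group and C6 a hydrogen. Draw the ring with its two double bonds and you have C7-C9 and C1-C6 double, with C9-C1 single between them. C7 and C6 have no bond to each other; each is bonded to the ring nitrogen.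

So what has to happen? C7-C6 forms, straight across the ring. C7-C9 drops to a single bond, C1-C6 drops to a single bond, and C9-C1 rises to a double bond. Does anything break outright? No: you lose no bond between any two atoms, and the nitrogen stays bonded to both C7 and C6. Nothing enters or leaves, so this is a ring closure within one molecule.

What is new in the product? The new bond C7-C6 is shared by two rings: a four-membered carbon ring of C1, C9, C7 and C6, and a three-membered ring of C7, C6 and the nitrogen. C7 now bears its hydroxyl group, the nitrogen, C9 and C6, and C6 bears its hydrogen, the nitrogen, C1 and C7.

The geometries come from B3LYP-D3(BJ)/def2-SVP; the barriers, electronic energies in the gas phase, count from the minimum at the reactant end of the path.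

Between M06-2X/def2-TZVP and ωB97M-V/def2-TZVP this step's barrier moves by -1.8 kcal/mol: from 94.8 kcal/mol to 93.0 kcal/mol.

For that change the class's median is -1.2 kcal/mol over 60 steps computed alike; eight of ten lie between -1.9 kcal/mol and -0.7 kcal/mol; this step lies inside that span.

The barrier at M06-2X/def2-TZVP with the class's median added came within 0.7 kcal/mol of the barrier at ωB97M-V/def2-TZVP in eight of ten or more of these steps: allow for as much on a next step of the class.

This step's own sum, 93.6 kcal/mol, misses its barrier at ωB97M-V/def2-TZVP by 0.6 kcal/mol: within the allowance; without the median added the miss is 1.8 kcal/mol; this step is one of the 60 steps counted.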